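How high is the barrier of this step, and which number do I quote when one saddle point can carry several?

Start with the drawing, before any energy: `C[Si](C)(C)[N:8]=[N+:5]=[N-:2].N#C[C:3](C#N)=[CH2:1]>>C[Si](C)(C)[N:8]1[N:5]=[N:2][CH2:1][C:3]1(C#N)C#N`. On the azide, a trimethylsilyl group sits on N8, and the other end, N2, carries no substituent. On the alkene, C3 bears two cyano groups, and C1 is a methylene end. N8-C3 forms and N2-C1 forms. In the same step, C3-C1 drops to a single bond and N8-N5 drops to a single bond. The product holds a five-membered ring.

As drawn, from left to right, this step is a 1,3-dipolar cycloaddition of an azide to an alkene.

From these structures alone, what would one expect? The forecaster reasoned that the azide would pay a large distortion cost on the way up. It reasoned that the two cyano groups should polarise the alkene and narrow the frontier gap. The silyl group on N8 was thought to raise the dipole's energy and speed the reaction. For the end of the path, the forecaster reasoned that energy should be released as two pi bonds become two sigma bonds. It expected the weak nitrogen-nitrogen single bond of the ring to temper that gain. It thought the two cyano groups on the saturated C3 should add some stabilisation, but that is probably mistaken, since they lose their conjugation with the alkene as the ring forms.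

From here on, energies are given in electronic energy at ωB97M-V/def2-TZVP//B3LYP-D3(BJ)/def2-SVP in the gas phase and a barrier is counted from the separated molecules, unless something else is named. For this saddle point the calculation finds a barrier of 17.3 kcal/mol at ωB97M-V/def2-TZVP//B3LYP-D3(BJ)/def2-SVP in the gas phase, in electronic energy, above the separated molecules. The blind forecast of 15.0 kcal/mol for the barrier in electronic energy above the separated molecules at ωB97M-V/def2-TZVP//B3LYP-D3(BJ)/def2-SVP in the gas phase turned out 2.3 kcal/mol too low.

That is one number for one saddle point. On the geometries optimised at B3LYP-D3(BJ)/def2-SVP, the saddle point's and those of the minima on both sides, the barrier in electronic energy above the separated molecules in the gas phase comes to 10.4 kcal/mol at B3LYP-D3(BJ)/def2-SVP, 18.9 kcal/mol at B3LYP/6-31G(d), 15.3 kcal/mol at B3LYP-D3(BJ)/def2-TZVP, 9.0 kcal/mol at PBE0-D3(BJ)/def2-SVP and 17.3 kcal/mol at ωB97M-V/def2-TZVP.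

Now take the geometry's own level as the point of comparison. Set against B3LYP-D3(BJ)/def2-SVP, B3LYP/6-31G(d)//B3LYP-D3(BJ)/def2-SVP raises the barrier, counted from the separated molecules, by 8.5 kcal/mol; both barriers are in electronic energy in the gas phase. In the same way, set against B3LYP-D3(BJ)/def2-SVP, B3LYP-D3(BJ)/def2-TZVP//B3LYP-D3(BJ)/def2-SVP raises the barrier, counted from the separated molecules, by 4.9 kcal/mol; both barriers are in electronic energy in the gas phase. The third comparison reads alike: set against B3LYP-D3(BJ)/def2-SVP, PBE0-D3(BJ)/def2-SVP//B3LYP-D3(BJ)/def2-SVP lowers the barrier, counted from the separated molecules, by 1.4 kcal/mol; both barriers are in electronic energy in the gas phase.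

What remains is where the step leads. The path ends with a reaction energy of -12.2 kcal/mol at ωB97M-V/def2-TZVP//B3LYP-D3(BJ)/def2-SVP in the gas phase, in electronic energy, between the minima at the two ends of the path. The geometry's own level gives a reaction energy of -5.6 kcal/mol at B3LYP-D3(BJ)/def2-SVP in the gas phase, in electronic energy, between the minima at the two ends of the path. The two sides also show a reaction energy of -18.8 kcal/mol at ωB97M-V/def2-TZVP//B3LYP-D3(BJ)/def2-SVP in the gas phase, in electronic energy, between the separate, relaxed molecules of the two sides. The blind forecast of -30.0 kcal/mol for the reaction energy in electronic energy between the separate, relaxed molecules of the two sides at ωB97M-V/def2-TZVP//B3LYP-D3(BJ)/def2-SVP in the gas phase turned out 11.2 kcal/mol too low.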